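Before any numbers, I look at what is drawn. The two molecules are `[CH:6]#[N+:5][S-:7]` and `C=CC(=O)[CH:3]=[CH2:8]`. The sulfur-bearing molecule is a short chain of three heavy atoms, C6, N5 and S7 in that order, with a single hydrogen on C6, a positive charge drawn on N5 and a negative one on S7. The other molecule is a ketone with a vinyl arm on each side of the carbonyl. In the arm that reacts, C3 is joined straight to the carbonyl carbon and carries the rest of the ketone, while C8 is a bare methylene end with nothing on it but hydrogens. The second arm stays as drawn on both sides of the reaction.

The chain has two ends and the reacting arm has two carbons, and that gives two ways to join them. On the substituted carbon at sulfur path, `[CH:6]#[N+:5][S-:7].C=CC(=O)[CH:3]=[CH2:8]>>C=CC(=O)[C@@H:3]1[S:7][N:5]=[CH:6][CH2:8]1`, C6-C8 forms and S7-C3 forms, and sulfur ends up on the carbon that bears the ketone group. On the substituted carbon at carbon path, `[CH:6]#[N+:5][S-:7].C=CC(=O)[CH:3]=[CH2:8]>>C=CC(=O)[C@H:3]1[CH:6]=[N:5][S:7][CH2:8]1`, C6-C3 forms and S7-C8 forms, and sulfur ends up on the methylene end. Either way the C3-C8 double bond drops to a single bond, and C6-N5 is drawn triple on the left and double on the right. The products, `C=CC(=O)[C@H]1CC=NS1` and `C=CC(=O)[C@H]1C=NSC1`, each carry a five-membered ring holding sulfur, nitrogen and three carbons, with the vinyl ketone side chain hanging off it.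

Which join should come with the lower barrier? The forecaster judged that sulfur on C3 beside the carbonyl would carry a price. It reasoned that the carbonyl oxygen would then lie close to the incoming sulfur and that this contact would be attractive. The forecaster argued that the carbon-carbon bond would form most readily at the bare end C8. It reasoned that charge developing in the ring would spread into the carbonyl and that sulfur would help carry it on C3. The forecaster expected that these gains would outweigh the price and that the substituted carbon at sulfur path would have the lower barrier.

What follows is electronic energy at ωB97M-V/def2-TZVP on geometries from B3LYP-D3(BJ)/def2-SVP in the gas phase wherever nothing else is named, with each barrier counted from the separated molecules. The blind forecast that the substituted carbon at sulfur path would have the lower barrier does not hold: the barrier in electronic energy above the separated molecules at ωB97M-V/def2-TZVP//B3LYP-D3(BJ)/def2-SVP in the gas phase on the substituted carbon at sulfur path, 3.6 kcal/mol, and that on the substituted carbon at carbon path, 4.6 kcal/mol, are about the same.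

In both transition states the carbonyl group is s-cis to the reacting double bond, and the next question is what the two structures look like. By bond order is meant the Wiberg bond order in the IAO basis, at B3LYP-D3(BJ)/def2-SVP. The optimised structure has C6-C8 at 2.25 Å and S7-C3 at 2.92 Å at the transition state of the substituted carbon at sulfur path. In bond order, C6-C8 has made 26% of its change in bond order, and S7-C3 has made 17% of its change in bond order. The rival structure has C6-C3 at 2.34 Å and S7-C8 at 2.62 Å at the transition state of the substituted carbon at carbon path. There, C6-C3 has made 24% of its change in bond order, and S7-C8 has made 30% of its change in bond order.

Where do these structures stand on the way from the starting molecules to the products? The transition state is early in both paths.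

Now the gap between the two barriers. The barrier in electronic energy above the separated molecules at ωB97M-V/def2-TZVP//B3LYP-D3(BJ)/def2-SVP in the gas phase of the substituted carbon at carbon path and that of the substituted carbon at sulfur path lie 1.0 kcal/mol apart, which counts as about the same. The substituted carbon at sulfur path and the substituted carbon at carbon path lie too close to name a winner.

On the product side, the reaction energy in electronic energy between the separate, relaxed molecules of the two sides at ωB97M-V/def2-TZVP//B3LYP-D3(BJ)/def2-SVP in the gas phase on the substituted carbon at carbon path, -52.1 kcal/mol, is higher than that on the substituted carbon at sulfur path, -54.3 kcal/mol. The barriers can also be read on the geometries' own footing, where the barrier in electronic energy above the separated molecules at B3LYP-D3(BJ)/def2-SVP in the gas phase on the substituted carbon at carbon path, 0.8 kcal/mol, is higher than that on the substituted carbon at sulfur path, -1.3 kcal/mol.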